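`C[S@@:7](=[O:1])[CH2:3][CH2:2]C=O>>C[S:7][OH:1].O=C[CH:2]=[CH2:3]`

`C[S@@:7](=[O:1])[CH2:3][CH2:2]c1cccc(C#N)c1>>C[S:7][OH:1].N#Cc1cccc([CH:2]=[CH2:3])c1`

The two reactions drawn here belong to one class: read from left to right, each is a sulfoxide syn elimination.

The formyl member and the 3-cyanophenyl member share one reacting core. Each reactant is a sulfoxide: S7 carries a methyl group, the doubly bonded oxygen O1 and the methylene carbon C3, and C3 is joined to a second methylene carbon, C2, which bears H2. In both reactions H2-O1 forms, H2-C2 and C3-S7 break, C2-C3 rises to a double bond, and S7-O1 drops to a single bond.

The one group that is changed is the remaining substituent on C2. In the formyl member it is a formyl group, attached through its carbonyl carbon. In the 3-cyanophenyl member it is a benzene ring, attached through one ring carbon and bearing a cyano group at the meta position to that attachment. Either group is bonded directly to C2, a reacting atom that loses its bond to H2.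

Each reaction gives two molecules. One is common to both members: S7 keeps its methyl group and O1, and O1 now carries the former H2. The other is an alkene with the changed group on C2: an unsaturated aldehyde from the formyl member, a cyano-substituted styrene from the 3-cyanophenyl member.

A gap is called only where it is larger than 1.0 kcal/mol; the numbers compared are electronic energies at B3LYP-D3(BJ)/def2-SVP; each structure is the one optimised in the gas phase, and the solvent model is laid on it by a single point; the two barriers have one kind of zero: the reactant at its lowest located minimum.

The barriers in the gas phase are 13.7 kcal/mol for the formyl member and 23.1 kcal/mol for the 3-cyanophenyl member; the gap is 9.4 kcal/mol, and the lower barrier is the formyl member's.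

The formyl member's barrier stands at 14.7 kcal/mol and the 3-cyanophenyl member's at 24.2 kcal/mol in a conductor-like polarizable continuum model of toluene; the formyl member's is the lower by 9.5 kcal/mol.

From the gas phase to the conductor-like model of toluene the formyl member's barrier moves by +1.0 kcal/mol and the 3-cyanophenyl member's by +1.1 kcal/mol; the gap, the 3-cyanophenyl member's barrier less the formyl member's, goes from +9.4 kcal/mol to +9.5 kcal/mol: a move of 0.1 kcal/mol.

Among 74 counted pairs that 69 reactions of the class form, 1.0 kcal/mol is the median size of a barrier's move and 0.3 kcal/mol that of a gap's; eight of ten gaps move by 0.8 kcal/mol or less; among the 59 pairs with a called gap in the gas phase the order is the same in the conductor-like model of toluene for 54, the other way round for none and too close to call for 5; this pair is one of those counted.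

Where a further pair of the class comes in, what the gap is in the gas phase serves as the estimate in the conductor-like model of toluene, and 0.8 kcal/mol is what eight of ten keep within; the barriers themselves move at least twice as far: 1.0 kcal/mol in the median against 0.3 kcal/mol; how true the continuum model is lies outside these numbers.

This pair's own move of the gap, 0.1 kcal/mol, lies within the 0.8 kcal/mol of eight in ten; the formyl member has the lower barrier in the gas phase and in the conductor-like model of toluene alike: the order holds.

How often such an estimate holds was counted on some computed cases of the class; for further cases it may hold less often.

The def2-SVP basis is too small for the bonds of oxidised sulfur. With the geometries unchanged, a better level, ωB97M-V/def2-TZVP, gives gas-phase barriers of 22.2 kcal/mol for the formyl member and 33.8 kcal/mol for the 3-cyanophenyl member.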